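Which bonds change when the amine borane and the ketone of this step react, and what barrier does the step have?

In the amine borane `CC[NH+:5](CC)[BH3-:8]`, N5 bears two ethyl groups, the hydrogen H5 and the boron atom B8, and as drawn it carries a formal positive charge. B8 carries the formal negative charge and bears three hydrogens, one of them named H8. In the ketone `C[C:7](C(F)(F)F)=[O:1]`, the carbonyl carbon C7 bears a methyl group and a trifluoromethyl group beside its double bond to O1, and O1 bears nothing else. The reaction as drawn is `CC[NH+:5](CC)[BH3-:8].C[C:7](C(F)(F)F)=[O:1]>>CC[N:5](CC)[BH2:8].C[C@@H:7](C(F)(F)F)[OH:1]`. As drawn, from left to right, this step is a transfer of two hydrogens from an amine borane to a carbonyl group.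

The two hydrogens that travel sit on neighbouring atoms, H5 on N5 and H8 on B8, and the two atoms that receive them are neighbours as well, O1 and C7. Two bonds break, H5-N5 and B8-H8. Two bonds form, H5-O1 and H8-C7. C7-O1 drops to a single bond. The methyl and trifluoromethyl groups on C7 and the two ethyl groups on N5 take no part in any bond change as drawn. In the alcohol `C[C@@H:7](C(F)(F)F)[OH:1]`, O1 is a hydroxyl oxygen bearing the former H5, and C7 is a stereocentre drawn as one enantiomer, bearing the former H8, O1 and its methyl and trifluoromethyl groups. In `CC[N:5](CC)[BH2:8]`, N5 bears its two ethyl groups and B8, B8 is left with two hydrogens, and both formal charges are gone; the link between these two atoms is drawn as a single bond on both sides.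

Geometries from B3LYP-D3(BJ)/def2-SVP; on them electronic energies in the gas phase, barriers from the complex of the two partners. From the separated molecules this step's barrier at B3LYP-D3(BJ)/def2-SVP reads -7.0 kcal/mol: the minus sign means that the saddle point lies below them; they first bind to a complex 13.5 kcal/mol below them, and from that complex the barriers here are counted. Keep basis-set superposition in mind: with a double-zeta basis, partners that sit close use each other's basis functions, so the complex and the saddle point both come out a few kcal/mol too low relative to the separated molecules. The barrier of this step: 6.5 kcal/mol at B3LYP-D3(BJ)/def2-SVP; 8.3 kcal/mol at B3LYP-D3(BJ)/def2-TZVP; the move, +1.8 kcal/mol. Eight of ten of the 155 steps of its class computed alike show a move between +0.7 kcal/mol and +1.9 kcal/mol, with a median of +1.4 kcal/mol: this step lies inside that span. The barrier at B3LYP-D3(BJ)/def2-SVP with the class's median added came within 0.7 kcal/mol of the barrier at B3LYP-D3(BJ)/def2-TZVP in eight of ten or more of these steps: allow for as much on a next step of the class. On this step itself 6.5 kcal/mol with the median added gives 7.9 kcal/mol, 0.4 kcal/mol from the 8.3 kcal/mol at B3LYP-D3(BJ)/def2-TZVP: within that allowance; without the median added the miss is 1.8 kcal/mol; this step is itself among the 155 steps counted.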